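`C=[C:6](C/[N:9]=[CH:3]\C)[NH2:8]`

A: Start with the bonds. N8-C3 forms and C6-N9 forms, while C6-N8 breaks. C3-N9, drawn double in the reactant, drops to a single bond. Those four changes carry `C=[C:6](C/[N:9]=[CH:3]\C)[NH2:8]` into `C=[C:6]1C[N:9]1[CH:3](C)[NH2:8]`.

B: Let me read that off the drawing. The amino group N8 stands on C6 in the reactant, and C6 also carries a terminal methylene group. A methylene link joins C6 to the imine nitrogen N9. So the amino group leaves C6 and ends on the imine carbon C3?

A: Yes, and N9 takes the place on C6 that the amino group gave up. C6, the methylene link and N9 then make a ring of three atoms in the product, with the terminal double bond still attached to C6. C3 ends with a methyl group, the amino group and the ring nitrogen on it.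

B: And at the saddle point, which atoms are involved?

A: C6, N8, C3 and N9. At the transition state the reacting atoms form a ring of four atoms.

B: Then the questions. How high is the barrier for such a migration? And how does that number depend on the level at which the energy is taken?

A: A convention before any energy: what follows is electronic energy at B3LYP-D3(BJ)/def2-SVP in the gas phase wherever nothing else is named, with each barrier counted from the minimum at the reactant end of the path. The saddle point and the minima on both sides were optimised at that level, and every other level is a single point on those geometries.

B: Go through the levels in order, then.

A: For the barriers, on the geometries optimised at B3LYP-D3(BJ)/def2-SVP, the saddle point's and those of the minima on both sides, the barrier in electronic energy above the minimum at the reactant end of the path in the gas phase comes to 78.3 kcal/mol at B3LYP-D3(BJ)/def2-SVP, 78.4 kcal/mol at B3LYP/def2-SVP, 77.1 kcal/mol at M06-2X/def2-TZVP and 76.4 kcal/mol at ωB97M-V/def2-TZVP.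

B: What about the reaction energy, starting at the geometry's own level?

A: For the product against the reactant the optimised minima yield a reaction energy in electronic energy between the minima at the two ends of the path at B3LYP-D3(BJ)/def2-SVP in the gas phase that comes to 22.0 kcal/mol. With the dispersion term left out, the single points give a reaction energy in electronic energy between the minima at the two ends of the path at B3LYP/def2-SVP//B3LYP-D3(BJ)/def2-SVP in the gas phase that comes to 21.7 kcal/mol.

B: And the two levels with the triple-zeta basis?

A: One of them has a reaction energy in electronic energy between the minima at the two ends of the path at M06-2X/def2-TZVP//B3LYP-D3(BJ)/def2-SVP in the gas phase that comes to 18.2 kcal/mol. The other has a reaction energy in electronic energy between the minima at the two ends of the path at ωB97M-V/def2-TZVP//B3LYP-D3(BJ)/def2-SVP in the gas phase that comes to 20.4 kcal/mol.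

B: Now the shifts in the barrier against the geometry's own level, same order.

A: To begin, going from B3LYP-D3(BJ)/def2-SVP to B3LYP/def2-SVP//B3LYP-D3(BJ)/def2-SVP, in electronic energy in the gas phase, moves the barrier, counted from the minimum at the reactant end of the path, by 0.1 kcal/mol, which counts as about the same.

B: Next level?

A: There, going from B3LYP-D3(BJ)/def2-SVP to M06-2X/def2-TZVP//B3LYP-D3(BJ)/def2-SVP, in electronic energy in the gas phase, lowers the barrier, counted from the minimum at the reactant end of the path, by 1.2 kcal/mol.

B: And the remaining one?

A: Finally, going from B3LYP-D3(BJ)/def2-SVP to ωB97M-V/def2-TZVP//B3LYP-D3(BJ)/def2-SVP, in electronic energy in the gas phase, lowers the barrier, counted from the minimum at the reactant end of the path, by 1.9 kcal/mol.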